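A: Both reactants, `FC(F)(F)O[C@H:6]1[CH2:8][C:7](c2ccccc2)=[N:2]1` and `CC[C@@H:6]1[CH2:8][C:7](c2ccccc2)=[N:2]1`, are four-membered rings. In each, C7 carries the phenyl group and a double bond to N2, C8 is a methylene, and C6 carries the group that varies: trifluoromethoxy in one member, ethyl in the other.

B: And what has to change?

A: C8-C6 breaks, C8-C7 rises to a double bond, N2-C6 rises to a double bond, and C7-N2 drops to a single bond. That opens the ring to `[CH2:8]=[C:7](/[N:2]=[CH:6]/OC(F)(F)F)c1ccccc1` or `[CH2:8]=[C:7](/[N:2]=[CH:6]/CC)c1ccccc1`. The varied group stands on C6, an atom that loses a bond.

B: What would one expect from the structures?

A: The forecaster judged the ethyl group a mild donor without a lone pair. It reasoned that the oxygen lone pair on C6 would donate into the breaking bond, though the trifluoromethyl group would dampen it. It expected part of the conjugation between that oxygen and the new double bond at C6 to be present at the transition state already. The forecaster expected the trifluoromethoxy member to have the lower barrier, and it guessed a size for the gap. What follows is electronic energy at ωB97M-V/def2-TZVP on geometries from B3LYP-D3(BJ)/def2-SVP in the gas phase wherever nothing else is named, with each barrier counted from the reactant at its lowest located minimum. The blind forecast that the trifluoromethoxy member would have the lower barrier holds: the barrier in electronic energy above the reactant at its lowest located minimum at ωB97M-V/def2-TZVP//B3LYP-D3(BJ)/def2-SVP in the gas phase for the ethyl member, 35.7 kcal/mol, is higher than that for the trifluoromethoxy member, 30.6 kcal/mol. On the size of the gap, the blind forecast of 4.0 kcal/mol for the gap by which the trifluoromethoxy member would lie below the other, both barriers taken in electronic energy above the reactant at its lowest located minimum at ωB97M-V/def2-TZVP//B3LYP-D3(BJ)/def2-SVP in the gas phase, came out 1.1 kcal/mol too small, which counts as a hit.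

B: And the barrier, member against member?

A: The barrier in electronic energy above the reactant at its lowest located minimum at ωB97M-V/def2-TZVP//B3LYP-D3(BJ)/def2-SVP in the gas phase of the ethyl member lies 5.1 kcal/mol above that of the trifluoromethoxy member.

B: Now the transition states. Which bond do we ask about?

A: C8-C6, the bond at the carbon that bears the varied group. By bond order is meant the Wiberg bond order in the IAO basis, at B3LYP-D3(BJ)/def2-SVP. For that bond, the share of its change in bond order that C8-C6 has made at the transition state of the trifluoromethoxy member, 47%, and that at the transition state of the ethyl member, 45%, are about the same.

B: And the place of the saddle point on the path?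

A: The transition state is central in both members.

B: Where does the step end?

A: The reaction energy in electronic energy between the separate, relaxed molecules of the two sides at ωB97M-V/def2-TZVP//B3LYP-D3(BJ)/def2-SVP in the gas phase for the ethyl member, 0.3 kcal/mol, is higher than that for the trifluoromethoxy member, -1.8 kcal/mol.

B: And the barriers at the level of the geometries?

A: The barrier in electronic energy above the reactant at its lowest located minimum at B3LYP-D3(BJ)/def2-SVP in the gas phase for the trifluoromethoxy member, 27.1 kcal/mol, is lower than that for the ethyl member, 33.0 kcal/mol.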